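`Fc1ccccc1/[CH:3]=[CH:9]/[CH:5]=[CH:11]\[CH:10]=[CH:7]/[CH:4]=[CH2:2]`

Read the ends of the chain before anything else. C2 is a bare methylene end, with C4 as its one carbon neighbour. C3, the other end, carries a benzene ring with a fluorine on the ring carbon next to the point of attachment, and C9 is its neighbour along the chain. Between C9 and C4 run C5, C11, C10 and C7, so the two ends are linked by an unbroken run of alternating double and single bonds. The step as drawn: `Fc1ccccc1/[CH:3]=[CH:9]/[CH:5]=[CH:11]\[CH:10]=[CH:7]/[CH:4]=[CH2:2]>>Fc1ccccc1[C@@H:3]1[CH2:2]\[CH:4]=[CH:7]/[CH:10]=[CH:11]\[CH:5]=[CH:9]/1`.

As drawn, from left to right, this step is an 8 pi electrocyclic ring closure of an octatetraene. The barrier is counted from the lowest conformer of the tetraene; the reactant end of the computed path is a coiled form of the chain that lies above that conformer, so a height counted from that end is smaller and is not the barrier of the reaction.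

Reading the two sides against each other, C2-C3 is the new bond, and it closes the chain into a ring. C2-C4, C7-C10, C11-C5 and C9-C3 drop to a single bond, while C4-C7, C10-C11 and C5-C9 rise to a double bond. The product holds an eight-membered ring bearing the fluorinated benzene ring.

So how high is the saddle point? How far does that height move from one kind of energy to the next? And from which point on the path does the count start?

One convention for these notes: here the level is ωB97M-V/def2-TZVP//B3LYP-D3(BJ)/def2-SVP in the gas phase, energies are told in electronic energy and a barrier is measured from the reactant at its lowest located minimum, save where something else is named. Electronic energy comes first: the saddle point of this closure carries a 15.9 kcal/mol barrier in electronic energy above the reactant at its lowest located minimum at ωB97M-V/def2-TZVP//B3LYP-D3(BJ)/def2-SVP in the gas phase.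

Zero-point energy is the vibrational energy that a molecule retains in its lowest vibrational state. Including it brings a 16.4 kcal/mol barrier in electronic energy with zero-point energy above the reactant at its lowest located minimum at ωB97M-V/def2-TZVP//B3LYP-D3(BJ)/def2-SVP in the gas phase. For the shift itself, going from electronic energy to electronic energy with zero-point energy at B3LYP-D3(BJ)/def2-SVP in the gas phase moves the barrier, counted from the reactant at its lowest located minimum, by 0.5 kcal/mol: the two values count as about the same.

Enthalpy is the next rung, with a 15.5 kcal/mol barrier in enthalpy above the reactant at its lowest located minimum at ωB97M-V/def2-TZVP//B3LYP-D3(BJ)/def2-SVP in the gas phase. On that same move, going from electronic energy to enthalpy at B3LYP-D3(BJ)/def2-SVP in the gas phase moves the barrier, counted from the reactant at its lowest located minimum, by 0.4 kcal/mol: the two values count as about the same.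

Free energy comes next, and the harmonic treatment has an 18.4 kcal/mol barrier in free energy (harmonic, 1 atm) above the reactant at its lowest located minimum at ωB97M-V/def2-TZVP//B3LYP-D3(BJ)/def2-SVP in the gas phase. As a shift, going from electronic energy to free energy (harmonic, 1 atm) at B3LYP-D3(BJ)/def2-SVP in the gas phase raises the barrier, counted from the reactant at its lowest located minimum, by 2.5 kcal/mol.

Then the low modes. Treated after Grimme, they give a 17.9 kcal/mol barrier in free energy (low modes after Grimme, 1 atm) above the reactant at its lowest located minimum at ωB97M-V/def2-TZVP//B3LYP-D3(BJ)/def2-SVP in the gas phase. Seen as a shift, going from electronic energy to free energy (low modes after Grimme, 1 atm) at B3LYP-D3(BJ)/def2-SVP in the gas phase raises the barrier, counted from the reactant at its lowest located minimum, by 2.0 kcal/mol.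

Now the standard state. The harmonic treatment here has an 18.4 kcal/mol barrier in free energy (harmonic, 1 M) above the reactant at its lowest located minimum at ωB97M-V/def2-TZVP//B3LYP-D3(BJ)/def2-SVP in the gas phase. The Grimme treatment has a 17.9 kcal/mol barrier in free energy (low modes after Grimme, 1 M) above the reactant at its lowest located minimum at ωB97M-V/def2-TZVP//B3LYP-D3(BJ)/def2-SVP in the gas phase.

Where does the count begin? The values so far are counted from the zero in the convention above. The reactant end of the path is a starting point of its own, and from there the calculation has a 5.5 kcal/mol barrier in electronic energy above the minimum at the reactant end of the path at ωB97M-V/def2-TZVP//B3LYP-D3(BJ)/def2-SVP in the gas phase.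

Where does the step lead?

The closure has a reaction energy of -21.8 kcal/mol in electronic energy between the minima at the two ends of the path at ωB97M-V/def2-TZVP//B3LYP-D3(BJ)/def2-SVP in the gas phase.

The same closure shows a reaction energy of -15.1 kcal/mol in electronic energy between the minima at the two ends of the path at B3LYP-D3(BJ)/def2-SVP in the gas phase.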